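I start from the bonds in `CC(=O)OC[C:5]1([S@:4](C)=[O:7])CC[CH2:9]1>>CC(=O)OC[C:5]1=[CH:9]CC1.C[S:4][OH:7]`: H9-O7 has to form, and H9-C9 and C5-S4 have to break. C5 carries S4, and S4 carries O7 and a methyl group. H9 is bonded to C9, and C9 is bonded to C5. The ring of the reactant has four carbons. The product keeps that ring, and C9-C5 rises to a double bond, while S4-O7 drops to a single bond. The ester side chain on C5 stays untouched.

The step drawn here, read from left to right, is a sulfoxide syn elimination.

Now I put my questions down. How high is the saddle point? Which number do I call the barrier? From which starting point do I count it?

I need one convention before any number. The level is ωB97M-V/def2-TZVP//B3LYP-D3(BJ)/def2-SVP in the gas phase, the energies are given in electronic energy and a barrier is counted from the reactant at its lowest located minimum, unless something else is named. The saddle point stands at a barrier of 39.2 kcal/mol at ωB97M-V/def2-TZVP//B3LYP-D3(BJ)/def2-SVP in the gas phase, in electronic energy, above the reactant at its lowest located minimum. I fix that as my reference.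

Now I walk through the kinds of energy, one at a time. Zero-point energy is my first stop. The climb comes out as a barrier of 34.8 kcal/mol at ωB97M-V/def2-TZVP//B3LYP-D3(BJ)/def2-SVP in the gas phase, in electronic energy with zero-point energy, above the reactant at its lowest located minimum.

Enthalpy is my second stop. The enthalpy of activation is the difference in enthalpy between the transition state and the reactant. I write down a barrier of 34.9 kcal/mol at ωB97M-V/def2-TZVP//B3LYP-D3(BJ)/def2-SVP in the gas phase, in enthalpy, above the reactant at its lowest located minimum.

At my third stop I note a barrier of 34.4 kcal/mol at ωB97M-V/def2-TZVP//B3LYP-D3(BJ)/def2-SVP in the gas phase, in free energy (harmonic, 1 atm), above the reactant at its lowest located minimum. One shift belongs beside it: the barrier, counted from the reactant at its lowest located minimum, falls by 4.8 kcal/mol when free energy (harmonic, 1 atm) takes the place of electronic energy at B3LYP-D3(BJ)/def2-SVP in the gas phase.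

The low modes are my next setting. I record a barrier of 34.6 kcal/mol at ωB97M-V/def2-TZVP//B3LYP-D3(BJ)/def2-SVP in the gas phase, in free energy (low modes after Grimme, 1 atm), above the reactant at its lowest located minimum.

Last among the kinds comes the standard state. I note a barrier of 34.4 kcal/mol at ωB97M-V/def2-TZVP//B3LYP-D3(BJ)/def2-SVP in the gas phase, in free energy (harmonic, 1 M), above the reactant at its lowest located minimum. Beside it stands a barrier of 34.6 kcal/mol at ωB97M-V/def2-TZVP//B3LYP-D3(BJ)/def2-SVP in the gas phase, in free energy (low modes after Grimme, 1 M), above the reactant at its lowest located minimum.

One question remains: from where do I count? Back in bare electronic energy, the same saddle point stands at a barrier of 36.9 kcal/mol at ωB97M-V/def2-TZVP//B3LYP-D3(BJ)/def2-SVP in the gas phase, in electronic energy, above the minimum at the reactant end of the path.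

Now I follow the step to its end, to `CC(=O)OCC1=CCC1` and `CSO`.

The step has a reaction energy of 15.3 kcal/mol at ωB97M-V/def2-TZVP//B3LYP-D3(BJ)/def2-SVP in the gas phase, in electronic energy, between the minima at the two ends of the path.

The calculation finds a reaction energy of 6.1 kcal/mol at B3LYP-D3(BJ)/def2-SVP in the gas phase, in electronic energy, between the minima at the two ends of the path.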